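Look first at the reacting atoms in `Fc1ccc([NH2+:9][BH3-:5])cc1.C[N:6]=[CH2:7]>>Fc1ccc([NH:9][BH2:5])cc1.C[NH:6][CH3:7]`. N9 carries the para-fluorophenyl ring, H9 and B5, and it stands with a formal plus charge. B5 carries three hydrogens, H5 among them, and a formal minus charge. On the other molecule N6 bears a methyl group and is joined by a double bond to C7, a methylene end. Besides N6, C7 holds only hydrogens.

Now read across to the right side. The former H9 sits on N6 and the former H5 sits on C7, so H9-N9 and B5-H5 break, while H9-N6 and H5-C7 form. C7-N6 drops to a single bond. The two hydrogens leave neighbouring atoms, B5 and N9, and land on neighbouring atoms, C7 and N6. On that side B5 has two hydrogens, N9 has one, and neither atom has a formal charge. N6 holds two methyl groups and the former H9.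

The step drawn here, read from left to right, is a transfer of two hydrogens from an amine borane to an imine.

The saddle point and the minima on both sides were optimised at B3LYP-D3(BJ)/def2-SVP, and every other level in these notes is a single point on those geometries. Open questions: how high is the barrier at the geometry's own level? How much does the starting point of the count matter? And how far does the number differ from level to level?

Here the level is B3LYP-D3(BJ)/def2-SVP in the gas phase, energies are told in electronic energy and a barrier is measured from the separated molecules, save where something else is named. The calculation finds a 1.3 kcal/mol barrier at B3LYP-D3(BJ)/def2-SVP in the gas phase, in electronic energy, above the separated molecules. And from the other starting point? The same saddle point carries a 16.5 kcal/mol barrier at B3LYP-D3(BJ)/def2-SVP in the gas phase, in electronic energy, above the complex of the two partners. Counted from the complex of the two partners the barrier in electronic energy at B3LYP-D3(BJ)/def2-SVP in the gas phase is 15.2 kcal/mol higher than counted from the separated molecules. One caution: in a basis of this size each partner borrows the other's basis functions once the two are close, which lowers the complex and the transition state by a few kcal/mol against the separated molecules (basis-set superposition).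

Now the other two levels, both single points. What does each of them give for this saddle point? The first comes out with a 7.7 kcal/mol barrier at M06-2X/6-311+G(d,p)//B3LYP-D3(BJ)/def2-SVP in the gas phase, in electronic energy, above the separated molecules. The second comes out with a 6.8 kcal/mol barrier at ωB97X-D/6-311+G(d,p)//B3LYP-D3(BJ)/def2-SVP in the gas phase, in electronic energy, above the separated molecules.

Do the two sides of the reaction differ from level to level as well? At the geometry's own level the step has a -35.1 kcal/mol reaction energy at B3LYP-D3(BJ)/def2-SVP in the gas phase, in electronic energy, between the separate, relaxed molecules of the two sides. The first single point has a -35.6 kcal/mol reaction energy at M06-2X/6-311+G(d,p)//B3LYP-D3(BJ)/def2-SVP in the gas phase, in electronic energy, between the separate, relaxed molecules of the two sides. The second has a -35.3 kcal/mol reaction energy at ωB97X-D/6-311+G(d,p)//B3LYP-D3(BJ)/def2-SVP in the gas phase, in electronic energy, between the separate, relaxed molecules of the two sides.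

Back to the barrier, for the shifts against the geometry's own level, in the same order. In electronic energy in the gas phase, the change from B3LYP-D3(BJ)/def2-SVP to M06-2X/6-311+G(d,p)//B3LYP-D3(BJ)/def2-SVP raises the barrier, counted from the separated molecules, by 6.4 kcal/mol. Next, in electronic energy in the gas phase, the change from B3LYP-D3(BJ)/def2-SVP to ωB97X-D/6-311+G(d,p)//B3LYP-D3(BJ)/def2-SVP raises the barrier, counted from the separated molecules, by 5.5 kcal/mol.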